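Look at `C[C:8](=O)[CH:5](O)[C:4](N)=[O:1]` with me, and start where the forecaster started. The forecaster thought at once of an acyl group walking from a carbon to an oxygen. What can you read off the drawing yourself? The acetyl carbon C8 is bonded to C5, the carbon that bears the hydroxy group. C5 is bonded to the amide carbon C4, and C4 carries the amino group and the oxygen O1. In the product `C[C:8](=O)[O:1]/[C:4](N)=[CH:5]\O` the acetyl carbon sits on O1. The C8-O1 bond forms and the C5-C8 bond breaks. The C5-C4 bond rises to a double bond, and the C4-O1 bond drops to a single bond. How many atoms take part? Four: C8, C5, C4 and O1 close a ring at the transition state.

How high did the forecaster expect the climb to be? The forecaster reasoned that a ring of four atoms would make the shift costly. It thought that the acyl group could use its own lone pairs and its carbonyl system to ease the crossing. The forecaster argued that the amino group should make O1 a readier partner for C8, and that the acetyl carbonyl should make C8 ready to accept the oxygen. With no base and no proton relay at hand, it still expected a demanding barrier.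

Where along the path would the saddle point lie? The forecaster judged that the bonds traded against one another should roughly balance in energy. It inferred that the transition state should therefore lie about midway. For the geometry, the forecaster pictured the breaking bond as clearly stretched. It expected the forming bond to be somewhat the shorter of the two, yet still to be away from its value in the ester.

Now to the calculation, geometry before energy. On the course of the path, the path has a single stage. The reactant begins with a C5-C8 distance of 1.54 Å at the reactant end of the path. At the saddle point the calculation gives C8-O1 at 1.62 Å and C5-C8 at 2.08 Å at the transition state. The new bond ends at a C8-O1 distance of 1.39 Å at the product end of the path.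

How far have the two bonds changed by then? A word on the measures: the bond orders are of Wiberg's kind, in the IAO basis and the charges are IAO charges, at B3LYP-D3(BJ)/def2-SVP. By that measure, C8-O1 has made 61% of its change in bond order at the transition state, and C5-C8 has made 59% of its change in bond order. The other two ring bonds appear as C5-C4 with a bond order of 1.19 and C4-O1 with a bond order of 1.22.

You now need the energies, and a convention for them: energies are given in electronic energy at ωB97M-V/def2-TZVP//B3LYP-D3(BJ)/def2-SVP in the gas phase, unless something else is named, and a barrier is counted from the minimum at the reactant end of the path. The calculation gives a barrier of 58.2 kcal/mol in electronic energy above the minimum at the reactant end of the path at ωB97M-V/def2-TZVP//B3LYP-D3(BJ)/def2-SVP in the gas phase. For the step from end to end it gives a reaction energy of 27.3 kcal/mol in electronic energy between the minima at the two ends of the path at ωB97M-V/def2-TZVP//B3LYP-D3(BJ)/def2-SVP in the gas phase. At this level the step is more uphill than the rough balance in energy that the forecaster expected.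

That leaves the guesses, one at a time. On the height of the climb, the blind forecast of 41.0 kcal/mol for the barrier in electronic energy above the minimum at the reactant end of the path at ωB97M-V/def2-TZVP//B3LYP-D3(BJ)/def2-SVP in the gas phase came out 17.2 kcal/mol too low. On the place of the saddle point, the blind forecast that the transition state would be central does not hold: the saddle point is late. On the forming bond, the blind forecast of 1.90 Å for C8-O1 at the transition state came out 0.28 Å too long. On the breaking bond, the forecast of 2.05 Å for C5-C8 came out 0.03 Å too short, which counts as a hit.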